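The groups at the reacting atoms can be read directly from the drawing, `O=[C:9]=[N:4][N:8](O)[CH3:3]>>O=[C:9]1[N:4]([CH3:3])[N:8]1O`. In the reactant, `[CH3:3][N:8](O)[N:4]=[C:9]=O`, N8 carries three substituents: the methyl carbon C3, a hydroxy group and N4. C3 bears three hydrogens, and N8 is its one neighbour beyond them. N4 has two neighbours, N8 and C9, and is joined to C9 by a double bond. C9 bears no hydrogen and stands between two double bonds, one to N4 and one to oxygen. These three atoms, N4, C9 and the oxygen, make up an isocyanate group, attached through its nitrogen to N8. The reactant contains no ring, and neither molecule carries a formal charge. A class means here the same pattern of bonds that form, break or change their order, between the same elements; its members are steps of two public data sets, computed anew. Reactant and product are isomers: no atom enters or departs in this step. Two bonds form, one breaks, and one drops to a single bond. C3-N8 breaks, and C3-N4 forms, which places the methyl group on the other nitrogen. N8-C9 forms, giving the carbon a bond to each nitrogen. N4-C9 drops to a single bond. The nitrogen-nitrogen bond is drawn single on both sides. At the saddle point the reacting atoms C3, N4, N8 and C9 form a ring of four atoms. What is new in the product, `[CH3:3][N:4]1[C:9](=O)[N:8]1O`, is a three-membered ring of C9, N4 and N8, in which C9 is a carbonyl carbon, N4 bears the methyl group and N8 bears the hydroxy group. Both barriers are electronic energies in the gas phase, counted from the minimum at the reactant end of the path, on geometries from B3LYP-D3(BJ)/def2-SVP. This step's barrier reads 89.8 kcal/mol at B3LYP/def2-SVP and 89.2 kcal/mol at B3LYP-D3(BJ)/def2-SVP, a move by -0.6 kcal/mol. The class's own record, 101 steps computed alike: a median move of -0.6 kcal/mol, eight of ten from -1.7 kcal/mol to +0.2 kcal/mol: this step lies inside that span. For a next step of this class computed alike: add the class's median to the barrier at B3LYP/def2-SVP and allow for 1.1 kcal/mol: in eight of ten or more of these steps the sum lay that near the barrier at B3LYP-D3(BJ)/def2-SVP. For this step the sum is 89.2 kcal/mol and the barrier at B3LYP-D3(BJ)/def2-SVP 89.2 kcal/mol: 0.0 kcal/mol apart, within the allowance; without the median added the miss is 0.6 kcal/mol; this step is one of the 101 steps counted.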